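Question: for the cycloaddition `Fc1cccc([N:5]=[N+:9]=[N-:2])c1.C[C:3]1=[CH:1]C1>>C[C@@:3]12C[C@@H:1]1[N:5](c1cccc(F)c1)[N:9]=[N:2]2`, follow the changing bonds along the computed path and say where the transition state lies and what the barrier is.

Answer. The structures come first. The azide `Fc1cccc([N:5]=[N+:9]=[N-:2])c1` carries its chain of three nitrogen atoms on a benzene ring that also bears a fluorine atom. N5 is the nitrogen bonded to that aryl ring, N9 is the central nitrogen with the formal positive charge, and N2 is the terminal nitrogen with the formal negative charge. The partner `C[C:3]1=[CH:1]C1` is a ring of three carbon atoms with one double bond, C1-C3. C3 carries the methyl group and C1 carries a hydrogen atom; the third ring carbon is a methylene group joined to both.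

In the product `C[C@@:3]12C[C@@H:1]1[N:5](c1cccc(F)c1)[N:9]=[N:2]2` the aryl-bearing N5 is bonded to C1 and the terminal N2 is bonded to the methyl-bearing C3. Two bonds form: N5-C1 is a new bond and N2-C3 is a new bond. C1-C3 drops to a single bond, and N5-N9 drops to a single bond. The chain N5, N9, N2 and the two carbon atoms close a new ring of five atoms, which shares the edge C1-C3 with the ring of three carbon atoms that is kept. The formal charges of the azide are gone in the product as drawn.

Three things are open. Where along the bond changes does the transition state lie? How do the two new bonds stand relative to each other there? How high is the barrier?

Two conventions are needed for what comes next. For the energies, the level is B3LYP-D3(BJ)/def2-SVP in the gas phase and the energies are given in electronic energy, unless something else is named; a barrier is counted from the complex of the two partners. For the bonds, by bond order is meant the Wiberg bond order in the IAO basis.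

The walk starts near the reactant end, where the things to look at are the two nitrogen-carbon distances across the gap between the partners. 25% into the stretch of the path in which the bonds change, the electronic energy at B3LYP-D3(BJ)/def2-SVP in the gas phase stands at 14.9 kcal/mol above the complex of the two partners; N5-C1 is 2.32 Å long (bond order 0.19), N2-C3 is 2.30 Å long (0.20).

The saddle point is the next thing to locate. In the calculation, the transition state comes at 31% of the stretch of the path in which the bonds change, and judged by how far the bond changes have come, the transition state is early. As for the two new bonds, at the transition state, N2-C3 and N5-C1 are about equally far along. On the shape of the whole profile, the path runs in one stage.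

Beyond the saddle point the same two distances are worth a second look, now on the product side, along with the energy relative to the starting complex. 75% into the stretch of the path in which the bonds change, the electronic energy at B3LYP-D3(BJ)/def2-SVP in the gas phase stands at 9.4 kcal/mol below the complex of the two partners; N5-C1 is 1.84 Å long (bond order 0.74), N2-C3 is 1.69 Å long (0.82).

What remains is the height of the saddle point itself. The optimised structures yield a barrier of 15.3 kcal/mol in electronic energy above the complex of the two partners at B3LYP-D3(BJ)/def2-SVP in the gas phase. A single-point energy on the same geometries yields a barrier of 19.4 kcal/mol in electronic energy above the complex of the two partners at ωB97M-V/def2-TZVP//B3LYP-D3(BJ)/def2-SVP in the gas phase.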